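Begin with me at the reactant end of the path, before any bond has started to change: you have the azide `[N-]=[N+]=Nc1cccc(F)c1` and the alkene `C=CN(C)C`. The whole reaction, with labels on the reacting atoms, is `Fc1cccc([N:3]=[N+:1]=[N-:4])c1.CN(C)[CH:7]=[CH2:5]>>CN(C)[C@@H:7]1[N:3](c2cccc(F)c2)[N:1]=[N:4][CH2:5]1`. The step drawn here, read from left to right, is a 1,3-dipolar cycloaddition of an azide to an alkene.

Read the labels with me. In the azide you have a chain of three nitrogens, N3, N1 and N4. N3 carries the fluorophenyl ring, N1 is the centre of the chain, and N4 is the free end. In the alkene, C7 carries the dimethylamino group and C5 is the methylene end. Now go to the right-hand side of the arrow. You will find N3 bonded to C7 and N4 bonded to C5, so two bonds form, N3-C7 and N4-C5. The new ring has five members: three nitrogens and two carbons. C7-C5 drops to a single bond. N3-N1 drops to a single bond too. In the product, C7 still carries the dimethylamino group, N3 still carries the fluorophenyl ring, and C5 is a ring methylene.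

Before we walk the path, two conventions. Here the level is B3LYP-D3(BJ)/def2-SVP in the gas phase, energies are told in electronic energy and a barrier is measured from the complex of the two partners, save where something else is named. By bond order is meant the Wiberg bond order in the IAO basis, by charge the IAO charge.

Now take the two forming bonds, N3-C7 and N4-C5, and follow them along the path. 25% into the stretch of the path in which the bonds change, the electronic energy at B3LYP-D3(BJ)/def2-SVP in the gas phase stands at 13.0 kcal/mol above the complex of the two partners; N3-C7 is 2.55 Å long (bond order 0.11), N4-C5 is 2.09 Å long (0.36). Where does the transition state lie? The transition state lies at 32% of the stretch of the path in which the bonds change. In the calculation, the climb to it comes out as a 13.4 kcal/mol barrier at B3LYP-D3(BJ)/def2-SVP in the gas phase, in electronic energy, above the complex of the two partners. Beside that figure stands an 18.5 kcal/mol barrier at ωB97M-V/def2-TZVP//B3LYP-D3(BJ)/def2-SVP in the gas phase, in electronic energy, above the complex of the two partners.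

What do you call such a transition state, early or late? Early or late is judged here by the bond orders: on average the two forming bonds have come 33% of their way at the transition state (early under 40%, late over 60%), which makes it early; the place on the way, in per cent of the stretch, is a second measure.

Do the two new bonds change together, or one after the other? Along the path N4-C5 changes before N3-C7. Along the path the bonds change in one stage. Which bond has come further at the transition state? N4-C5 is further along than N3-C7 at the transition state. And where does each bond reach the middle of its change? N4-C5 reaches half of its change at 32% of the stretch of the path in which the bonds change, and N3-C7 reaches half of its change at 70% of that stretch.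

Now go on along the path and look again at N4-C5 and N3-C7. 49% into the stretch of the path in which the bonds change, the electronic energy at B3LYP-D3(BJ)/def2-SVP in the gas phase stands at 9.3 kcal/mol above the complex of the two partners; N3-C7 is 2.33 Å long (bond order 0.27), N4-C5 is 1.59 Å long (0.85). At 49% of that stretch the path is not yet at its end: the energy there lies 26.9 kcal/mol above the minimum at the product end of the path. The calculation gives a reaction energy of -17.6 kcal/mol at B3LYP-D3(BJ)/def2-SVP in the gas phase, in electronic energy, between the minima at the two ends of the path.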